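`C[C:1](=O)[NH:4][C:2](=O)[NH2:8]`

I list the bonds. C1-N8 forms. N4-C1 breaks. C2-N8 breaks. C2-N4 rises to a double bond. That is the whole job as drawn.

Now the structures. I start from `C[C:1](=O)[NH:4][C:2](=O)[NH2:8]`. C1 is the acetyl carbon. It carries a methyl group and an oxygen, and it is bonded to N4. N4 sits between the two carbonyl carbons, C1 and C2. C2 carries its own oxygen and the terminal amino nitrogen N8. The products are `C[C:1](=O)[NH2:8]` and `O=[C:2]=[NH:4]`. So the acetyl carbon swaps one nitrogen for the other. It gives up N4 and takes N8. N4 stays with C2 and its oxygen and leaves as the small fragment. No hydrogen moves: N8 keeps its two, N4 keeps its one.

I trace the atoms that take part. C1, N4, C2, N8, and back to C1 through the new bond. That is a ring of four atoms at the transition state.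

My questions. How high is the barrier? Where on the path does the transition state lie? Do the two breaking bonds go together, or one after the other?

I need conventions. On bonding, the bond orders are of Wiberg's kind, in the IAO basis. On energy, what follows is electronic energy at B3LYP-D3(BJ)/def2-SVP in the gas phase wherever nothing else is named, with each barrier counted from the minimum at the reactant end of the path.

I walk the path from the reactant end. I stop in the middle of the stretch and look at the acetyl carbon, which now has two nitrogen neighbours to deal with. I also look at what N8 still holds of C2. The calculation gives this much: 50% into the stretch of the path in which the bonds change, the electronic energy at B3LYP-D3(BJ)/def2-SVP in the gas phase stands at 47.0 kcal/mol above the minimum at the reactant end of the path; C1-N8 is 1.74 Å long (bond order 0.56), N4-C1 is 1.77 Å long (0.57), C2-N8 is 1.53 Å long (0.80).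

Next, the top. Where is it? By the calculation, the transition state comes at 57% of the stretch of the path in which the bonds change. For its height the calculation gives a barrier of 48.7 kcal/mol in electronic energy above the minimum at the reactant end of the path at B3LYP-D3(BJ)/def2-SVP in the gas phase. A second level on the same geometry gives a barrier of 48.3 kcal/mol in electronic energy above the minimum at the reactant end of the path at ωB97M-V/def2-TZVP//B3LYP-D3(BJ)/def2-SVP in the gas phase.

Now the sequence of the two breaking bonds. Both have to go for the fragments to part. One ties N4 to the acetyl carbon, the other ties N8 to the urea carbon. Which one goes ahead? The calculation finds that along the path C2-N8 lags behind N4-C1.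

Then I go on to the product end. What I want to see there is whether the four-membered ring has opened on both sides, and what N8 has become to C1. I also want the energy at which the two fragments stand beside each other. In the calculation, 98% into the stretch of the path in which the bonds change, the electronic energy at B3LYP-D3(BJ)/def2-SVP in the gas phase stands at 24.6 kcal/mol above the minimum at the reactant end of the path; C1-N8 is 1.38 Å long (bond order 1.14), N4-C1 is 2.62 Å long (0.01), C2-N8 is 2.38 Å long (0.06).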